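Let us look at what sits on the reacting atoms in `CC(=O)[CH:1]=[N+:9]=[N-:2].c1ccc(C[C:5]#[CH:7])nc1>>CC(=O)[C@H:1]1[N:9]=[N:2][CH:7]=[C:5]1Cc1ccccn1`. C1 carries an acetyl group and one hydrogen and is bonded to N9, and N2 stands at the end of the diazo unit. On the alkyne, C7 is the terminal carbon and carries a hydrogen, while C5 carries a methylene group linked to a pyridine ring. As drawn, from left to right, this step is a 1,3-dipolar cycloaddition of a diazo compound to an alkyne. In the product, C1-C5 and N2-C7 are new bonds, C1-N9 drops to a single bond and C5-C7 drops to a double bond. The new ring holds five atoms: C1, N9, N2, C7 and C5.

How high should the climb be? The forecaster reasoned that the acetyl group would pull electron density out of the dipole. The forecaster judged the alkyne to be essentially unactivated. It expected neither partner to offer a complementary frontier orbital pairing. The barrier should then lie somewhat above that of the parent pair. The forecaster also expected the pyridylmethyl group near the acetyl-bearing carbon to add a little to it. For the overall energy, the trade of two pi bonds for two sigma bonds should make the step strongly downhill. The forecaster expected the product ring and the lost conjugation of the acetyl group to temper that release.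

Now we need numbers. Here the level is ωB97M-V/def2-TZVP//B3LYP-D3(BJ)/def2-SVP in the gas phase, energies are told in electronic energy and a barrier is measured from the separated molecules, save where something else is named. We start the board with a barrier of 18.9 kcal/mol in electronic energy above the separated molecules at ωB97M-V/def2-TZVP//B3LYP-D3(BJ)/def2-SVP in the gas phase. The blind forecast of 22.0 kcal/mol for the barrier in electronic energy above the separated molecules at ωB97M-V/def2-TZVP//B3LYP-D3(BJ)/def2-SVP in the gas phase turned out 3.1 kcal/mol too high.

Next we bring in zero-point energy, and we write down a barrier of 20.2 kcal/mol in electronic energy with zero-point energy above the separated molecules at ωB97M-V/def2-TZVP//B3LYP-D3(BJ)/def2-SVP in the gas phase. For enthalpy the entry is a barrier of 19.6 kcal/mol in enthalpy above the separated molecules at ωB97M-V/def2-TZVP//B3LYP-D3(BJ)/def2-SVP in the gas phase. Free energy comes next, and there we have a barrier of 33.3 kcal/mol in free energy (harmonic, 1 atm) above the separated molecules at ωB97M-V/def2-TZVP//B3LYP-D3(BJ)/def2-SVP in the gas phase. The treatment of low modes after Grimme places each vibration's entropy between that of a harmonic oscillator and that of a free rotor, the softer the vibration the closer to the rotor, while zero-point energy and enthalpy stay harmonic. That treatment brings us to a barrier of 34.1 kcal/mol in free energy (low modes after Grimme, 1 atm) above the separated molecules at ωB97M-V/def2-TZVP//B3LYP-D3(BJ)/def2-SVP in the gas phase. For the other standard state we note a barrier of 31.4 kcal/mol in free energy (harmonic, 1 M) above the separated molecules at ωB97M-V/def2-TZVP//B3LYP-D3(BJ)/def2-SVP in the gas phase, and beside it a barrier of 32.2 kcal/mol in free energy (low modes after Grimme, 1 M) above the separated molecules at ωB97M-V/def2-TZVP//B3LYP-D3(BJ)/def2-SVP in the gas phase.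

Now we keep the geometries and vary the method. On the geometries optimised at B3LYP-D3(BJ)/def2-SVP, the saddle point's and those of the minima on both sides, the barrier in electronic energy above the separated molecules in the gas phase comes to 13.0 kcal/mol at B3LYP-D3(BJ)/def2-SVP, 20.3 kcal/mol at B3LYP/6-31G(d), 21.4 kcal/mol at M06-2X/def2-TZVP and 18.9 kcal/mol at ωB97M-V/def2-TZVP. Set against the method of the geometries, in electronic energy in the gas phase, the change from B3LYP-D3(BJ)/def2-SVP to B3LYP/6-31G(d)//B3LYP-D3(BJ)/def2-SVP raises the barrier, counted from the separated molecules, by 7.3 kcal/mol. The third method gives a similar kind of entry on our board. In electronic energy in the gas phase, the change from B3LYP-D3(BJ)/def2-SVP to M06-2X/def2-TZVP//B3LYP-D3(BJ)/def2-SVP raises the barrier, counted from the separated molecules, by 8.4 kcal/mol.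

Last we put the molecules into continuum media. The barrier, counted from the separated molecules, rises by 3.6 kcal/mol on the way from the gas phase into a conductor-like polarizable continuum model of acetonitrile, at B3LYP-D3(BJ)/def2-SVP, in electronic energy. In the same solvent with the other model, the barrier, counted from the separated molecules, rises by 3.2 kcal/mol on the way from the gas phase into the SMD (solvation model based on density) continuum model of acetonitrile, at B3LYP-D3(BJ)/def2-SVP, in electronic energy. Moving to the second solvent, the barrier, counted from the separated molecules, rises by 2.0 kcal/mol on the way from the gas phase into a conductor-like polarizable continuum model of toluene, at B3LYP-D3(BJ)/def2-SVP, in electronic energy. With its other model, the barrier, counted from the separated molecules, rises by 1.8 kcal/mol on the way from the gas phase into the SMD (solvation model based on density) continuum model of toluene, at B3LYP-D3(BJ)/def2-SVP, in electronic energy.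

Where does the step lead? The path ends with a reaction energy that comes to -44.8 kcal/mol in electronic energy between the minima at the two ends of the path at ωB97M-V/def2-TZVP//B3LYP-D3(BJ)/def2-SVP in the gas phase. The free molecules give a reaction energy that comes to -50.2 kcal/mol in electronic energy between the separate, relaxed molecules of the two sides at ωB97M-V/def2-TZVP//B3LYP-D3(BJ)/def2-SVP in the gas phase. The geometry method gives a reaction energy that comes to -40.2 kcal/mol in electronic energy between the minima at the two ends of the path at B3LYP-D3(BJ)/def2-SVP in the gas phase. The blind forecast of -41.0 kcal/mol for the reaction energy in electronic energy between the separate, relaxed molecules of the two sides at ωB97M-V/def2-TZVP//B3LYP-D3(BJ)/def2-SVP in the gas phase turned out 9.2 kcal/mol too high.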